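Take `CNC(=O)/[CH:1]=[CH:2]/[CH2:4][O:5][C:7]#[N:8]>>CNC(=O)[C@@H:1]([CH:2]=[CH2:4])[N:8]=[C:7]=[O:5]`: which bonds have to be made and broken? N8-C1 is the new bond on the product side, and O5-C4 is lost. The step drawn here, read from left to right, is a [3,3]-sigmatropic rearrangement of an allylic cyanate or thiocyanate to an isocyanate or isothiocyanate.

What do you have on the left? It is a chain with a methylamide group at one end, and the carbonyl carbon of that group is bonded to C1. C1 and C2 are joined by a double bond, drawn trans, and each of them carries one hydrogen. C2 is bonded to the methylene carbon C4, and C4 holds O5. O5 is bonded to C7, and C7 is joined to N8 by a triple bond.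

And on the right? C1 now carries four different groups: one hydrogen, the methylamide carbonyl carbon, N8 and C2, and the drawing gives this centre a defined configuration. C2-C1 drops to a single bond. C4-C2 rises to a double bond, and C4 is now the methylene end of a vinyl group. N8 and O5 stand at the two ends of the isocyanate group, with C7 between them. C7-O5 rises to a double bond, and N8-C7 is drawn double where it was drawn triple.

The comparison is of electronic energies in the gas phase; each reaction energy is taken between the reactant and the product, each at its lowest located minimum; the two levels differ in how the energy is computed, not in the structures: the geometries are those of B3LYP-D3(BJ)/def2-SVP. At B3LYP-D3(BJ)/def2-SVP this step's reaction energy is -29.8 kcal/mol; at ωB97M-V/def2-TZVP it is -26.7 kcal/mol; that is a shift of +3.1 kcal/mol. For this class (378 counted steps), the shift has its median at +5.6 kcal/mol; +2.3 kcal/mol to +8.8 kcal/mol holds eight of ten; this step, one of those counted, lies inside that span. For a further step of this class, add 5.6 kcal/mol to the value at B3LYP-D3(BJ)/def2-SVP, and the result estimates that step's reaction energy at ωB97M-V/def2-TZVP, with a margin of 3.3 kcal/mol, that span's farthest reach from its median; the margin tells how well the one level can stand in for the other in this class, not how accurate either is. This step by the rule: -29.8 kcal/mol plus 5.6 kcal/mol comes to -24.2 kcal/mol; the value computed at ωB97M-V/def2-TZVP is -26.7 kcal/mol, a gap of 2.5 kcal/mol, inside the margin.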